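Which bonds change when this boron compound meets this aldehyde, and what margin do I keep on a further step of the same class?

Start with the drawing, where the groups at the reacting atoms can be read off: `C1CO[B:6]([CH2:5][CH:4]=[CH2:9])O1.FC(F)[CH:3]=[O:7]>>FC(F)[C@H:3]([CH2:9][CH:4]=[CH2:5])[O:7][B:6]1OCCO1`. As drawn, from left to right, this step is an allylboration of an aldehyde.

On the left, `[CH2:9]=[CH:4][CH2:5][B:6]1OCCO1` has B6 in a ring of five atoms, with two oxygens and two carbons as the other ring members. Outside that ring, B6 carries the allyl group through C5, a methylene carbon joined to C4, and C4 has a double bond to the methylene end C9. Its partner `[O:7]=[CH:3]C(F)F` is a small aldehyde: C3 bears one hydrogen, a difluoromethyl group and a double bond to O7.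

On the right stands one molecule, `[CH2:5]=[CH:4][CH2:9][C@H:3]([O:7][B:6]1OCCO1)C(F)F`, in which C3 is drawn as a stereocentre bearing hydrogen, the difluoromethyl group, O7 and C9. B6 is bonded there to three oxygens.

Two bonds are new: C9-C3 forms and B6-O7 forms. One is gone: C5-B6 breaks. C4-C5 rises to a double bond, while C9-C4 and O7-C3 each drop to a single bond.

Reaction energies are differences between the separate, relaxed molecules of the two sides; the comparison is of electronic energies in the gas phase; only the level of the energy changes: the geometries are those of B3LYP-D3(BJ)/def2-SVP. At B3LYP-D3(BJ)/def2-SVP this step's reaction energy is -51.7 kcal/mol; at ωB97M-V/def2-TZVP it is -48.9 kcal/mol; that is a shift of +2.8 kcal/mol. Among the 98 steps counted for this class, shifts run from +0.6 kcal/mol to +2.9 kcal/mol in eight cases of ten, with a median of +2.0 kcal/mol; this step is among those counted and lies inside that span. On a further step of the class, add 2.0 kcal/mol to the value at B3LYP-D3(BJ)/def2-SVP, and the result estimates its reaction energy at ωB97M-V/def2-TZVP; the margin is 1.4 kcal/mol (how far the span above reaches from its median); such a margin covers the move from one level to the other and says nothing of the error left at the second. Applied to this step, the rule turns -51.7 kcal/mol into -49.7 kcal/mol (plus 2.0 kcal/mol); at ωB97M-V/def2-TZVP the calculation gives -48.9 kcal/mol, 0.8 kcal/mol away, inside the margin.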